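The forecaster in this case had the structures, the bonds that change, the level, the medium and the question before it, and it saw no number of the calculation. The reaction as drawn is `FC(F)(F)c1cccc([N:9]=[N+:4]=[N-:8])c1.C1[CH:5]=[CH:1]1>>FC(F)(F)c1cccc([N:9]2[N:4]=[N:8][C@@H:1]3C[C@H:5]23)c1`. As drawn, from left to right, this step is a 1,3-dipolar cycloaddition of an azide to an alkene. Partner A is `[N-:8]=[N+:4]=[N:9]c1cccc(C(F)(F)F)c1`, which bears N4, N8 and N9, and partner B is `[CH:1]1=[CH:5]C1`, which bears C1 and C5.

The aryl ring of partner A carries the trifluoromethyl group and, meta to it, the azide chain. That chain runs N9, N4, N8, with N9 bonded to the ring and N8 at the free end. Partner B is a three-membered ring in which a double bond joins C5 and C1 and a methylene carbon closes the ring. Two bonds form, N9-C5 and N8-C1. The atoms N9, N4, N8, C1 and C5 then make up a five-membered ring, fused to the three-membered ring along C1-C5. In the drawing, C5-C1 drops to a single bond, and N9-N4 drops to a single bond as well.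

The forecaster reasoned that C1 and C5 were equivalent by symmetry, and it concluded that any difference between the two new bonds would have to come from the azide. It expected N8 to carry the greater orbital coefficient and to be easier to reach than N9 with its aryl ring. N8-C1 should therefore be the shorter bond at the transition state, and N9-C5 should be the longer one. The forecaster guessed a length for each of them on this reasoning. The forecaster reasoned that the passage from the small ring with its double bond to the bicyclic product would release much energy, and it concluded that the transition state should be early, with both bonds still long. The forecaster expected the barrier to lie under that of a simple alkene without such a ring, and it guessed a single figure for the climb above the complex of the two partners.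

Now to the calculation, and to the shape of the path. The path has a single stage, and its saddle point shows a single imaginary frequency of 366i cm-1. For the bond to the aryl-bearing nitrogen, the optimised structure has N9-C5 at 2.26 Å at the transition state; the forecast of 2.36 Å for N9-C5 came out 0.10 Å too long, which counts as a hit. At the free end of the azide, the same structure has N8-C1 at 2.22 Å; the forecast of 2.22 Å for N8-C1 came out exactly right, which counts as a hit. Set side by side, N8-C1 at the transition state, 2.22 Å, is shorter than N9-C5, 2.26 Å. The product end of the path has N9-C5 at 1.43 Å at the product end of the path and N8-C1 at 1.44 Å. In the motion across the saddle point, N9-C5 makes up 29% of the stretching of the two forming bonds in the imaginary mode, and N8-C1 makes up 71% of the stretching of the two forming bonds in the imaginary mode.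

Distances alone leave open how much bonding exists between the reacting atoms. For what comes next, by bond order is meant the Wiberg bond order in the IAO basis, by charge the IAO charge, at B3LYP-D3(BJ)/def2-SVP. Between the partners the saddle point has a bond order of 0.24 for N9-C5 at the transition state and a bond order of 0.28 for N8-C1. Inside the partners it has a bond order of 1.42 for N9-N4, a bond order of 2.14 for N8-N4 and a bond order of 1.62 for C5-C1. The two forming bonds have made 25% of their change in bond order on average, and the computed structure has a synchronicity of 0.95 at the transition state. The blind forecast that the transition state would be early holds: the saddle point is early.

In the frontier orbitals of the partners, the gap from the HOMO of partner B to the LUMO of partner A at B3LYP-D3(BJ)/def2-SVP, 5.4 eV, is smaller than the gap from the HOMO of partner A to the LUMO of partner B at B3LYP-D3(BJ)/def2-SVP, 6.9 eV. The energies remain. For these, unless something else is named, an energy here is an electronic energy at ωB97M-V/def2-TZVP on geometries from B3LYP-D3(BJ)/def2-SVP in the gas phase and a barrier is counted from the complex of the two partners. Across the whole step the calculation gives a reaction energy of -52.7 kcal/mol in electronic energy between the minima at the two ends of the path at ωB97M-V/def2-TZVP//B3LYP-D3(BJ)/def2-SVP in the gas phase. Splitting the saddle point into its two distorted partners lays out the costs: the 15.3 kcal/mol of electronic energy to distort partner A, the 4.9 kcal/mol of electronic energy to distort partner B and the electronic interaction energy of -11.5 kcal/mol between them add up to the barrier of 8.7 kcal/mol in electronic energy above the separated molecules at B3LYP-D3(BJ)/def2-SVP in the gas phase. From the complex, the computed climb is a barrier that comes to 18.6 kcal/mol in electronic energy above the complex of the two partners at ωB97M-V/def2-TZVP//B3LYP-D3(BJ)/def2-SVP in the gas phase; the blind forecast of 10.0 kcal/mol for the barrier in electronic energy above the complex of the two partners at ωB97M-V/def2-TZVP//B3LYP-D3(BJ)/def2-SVP in the gas phase came out 8.6 kcal/mol too low.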